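`O=[C:2]=[CH:1]F.CC(C)[CH:8]=[O:9]>>CC(C)[C@H:8]1[C@H:1](F)[C:2](=O)[O:9]1`

`CC(C)[CH:1]=[C:2]=O.CC(C)[CH:8]=[O:9]>>CC(C)[C@@H:1]1[C:2](=O)[O:9][C@H:8]1C(C)C`

Taken from left to right as drawn, the one reaction is a [2+2] cycloaddition of a ketene with a carbonyl compound to a beta-lactone and so is the other.

The fluoro member and the isopropyl member share their second partner, the aldehyde in which C8 carries an isopropyl group and a hydrogen and is doubly bonded to O9. On the left-hand side of each reaction this aldehyde stands beside a ketene, whose central carbon C2 is doubly bonded to C1 and to its own oxygen. The right-hand side of each reaction holds a single molecule with a four-membered ring of C1, C2, O9 and C8. Two bonds are new on that side: C1-C8 forms between the end carbon of the ketene and the aldehyde carbon, and C2-O9 forms between the central ketene carbon and the aldehyde oxygen. C1-C2 drops to a single bond, and so does C8-O9. The one group that is changed is the substituent on C1: a fluorine atom in the fluoro member, an isopropyl group in the isopropyl member. On the left-hand side it sits on the end carbon of the ketene, an atom whose bonds change. On the right-hand side it sits on that same atom, now a ring carbon bonded to C2 and C8.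

The level B3LYP-D3(BJ)/def2-SVP and electronic energy are common to the four reaction energies; structures are not part of the comparison: reactants and products are the gas-phase ones in both media; right-hand side less left-hand side, taken between the separate, relaxed molecules of the two sides: that is either member's reaction energy; which member has the lower, that is the more negative, reaction energy is said only for differences above 1.0 kcal/mol.

The reaction energies in the gas phase are -44.5 kcal/mol (the fluoro member) and -35.5 kcal/mol (the isopropyl member); the two differ by 9.0 kcal/mol, with the fluoro member the lower.

In a conductor-like polarizable continuum model of acetonitrile, -44.8 kcal/mol is computed as the reaction energy of the fluoro member, -35.8 kcal/mol as that of the isopropyl member; the fluoro member's reaction energy is the lower of the two, by 9.0 kcal/mol.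

Run the isopropyl member's reaction forwards and the fluoro member's backwards, on paper: the energy of that exchange is the isopropyl member's reaction energy less the fluoro member's.

On going from the gas phase to the conductor-like model of acetonitrile the reaction energy of the fluoro member shifts by -0.3 kcal/mol, the one of the isopropyl member by -0.3 kcal/mol; the difference is +9.0 kcal/mol both times: unchanged to the tenth.

From 357 reactions of this class 461 pairs were formed and counted: a pair's difference changes by a median of 0.3 kcal/mol, against 0.5 kcal/mol for a reaction energy alone, both as sizes; in eight pairs out of ten the change is 0.8 kcal/mol or less; 393 pairs can be ranked in the gas phase, and in the conductor-like model of acetonitrile the ranking is unchanged in 383, reversed in none and lost, as too close, in 10; this pair was itself counted.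

On a further pair from this class, the difference in the gas phase is kept as the estimate in the conductor-like model of acetonitrile, with 0.8 kcal/mol either way covering eight cases out of ten; of the 393 ranked pairs the ranking survives in 383; one reaction energy alone shifts by 0.5 kcal/mol in the median, more than the 0.3 kcal/mol of a difference but short of double; the 0.8 kcal/mol reflects how the differences scatter, not how accurate the continuum model is.

In this pair the difference is the same to the tenth at both settings, within the rule's 0.8 kcal/mol; and the fluoro member keeps the lower reaction energy from the gas phase to the conductor-like model of acetonitrile.

How often such an estimate holds was counted on some computed cases of the class; for further cases it may hold less often.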